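Start with the groups on the atoms that will react, all in plain view in the drawing: `COC(=O)C[C:7]#[N+:8][S-:4].c1coc([C:6]#[CH:2])c1>>COC(=O)C[c:7]1[n:8][s:4][cH:2][c:6]1-c1ccco1`. The step drawn here, read from left to right, is a 1,3-dipolar cycloaddition of a nitrile sulfide to an alkyne.

In the nitrile sulfide `COC(=O)C[C:7]#[N+:8][S-:4]` the reacting chain runs through three atoms: C7, N8 and S4. C7 is joined to N8 by a triple bond. N8 carries a formal plus charge, and S4, at the end of the chain, carries a formal minus charge and bears no other group. C7 bears a methylene carbon, and that methylene carbon is joined to the carbonyl carbon of a methyl ester. The ester group stands one carbon away from C7 and is not attached to it directly.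

In the alkyne `c1coc([C:6]#[CH:2])c1` the triple bond is C6-C2. C2 is the terminal carbon and bears one hydrogen. C6 bears a furan, a five-membered ring with one oxygen, joined through the ring carbon next to that oxygen. The furan and the ester group both stay outside the list of bonds that change.

Two bonds form between the ends of the chain and the alkyne carbons: C7-C6 and S4-C2. C7-N8 and C6-C2, triple bonds on the left of the arrow, stand as ring bonds on the right. N8 stays attached to S4. What is new in the product `COC(=O)C[c:7]1[n:8][s:4][cH:2][c:6]1-c1ccco1` is an isothiazole, a five-membered ring of C7, N8, S4, C2 and C6: C7 bears the methylene carbon of the ester side chain, C6 bears the furan, and C2 keeps its hydrogen and now also bears sulfur.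

The geometries come from B3LYP-D3(BJ)/def2-SVP; the barriers, electronic energies in the gas phase, count from the separated molecules. 12.8 kcal/mol at B3LYP/def2-SVP, 2.1 kcal/mol at B3LYP-D3(BJ)/def2-SVP: this step's barrier moves by -10.7 kcal/mol between the two. That move has a median of -8.1 kcal/mol in its class (298 steps computed alike) and runs from -10.0 kcal/mol to -6.1 kcal/mol in eight of ten: this step lies under the lower end of that span. In eight of ten or more of these steps the class's median, added to the barrier at B3LYP/def2-SVP, gave the barrier at B3LYP-D3(BJ)/def2-SVP to within 2.0 kcal/mol: on a next step of the class computed alike allow for that much. On this step itself 12.8 kcal/mol with the median added gives 4.7 kcal/mol, 2.6 kcal/mol from the 2.1 kcal/mol at B3LYP-D3(BJ)/def2-SVP: outside that allowance.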